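`Br[C:8]#[N+:5][O-:4].FC(F)[C:3](C1CC1)=[O:7]`

I start with what the drawing gives me. In one partner, C8 carries a bromine and is triply bound to N5. N5 carries a formal plus charge. O4 sits on N5 and carries a formal minus charge. In the other partner, C3 is a carbonyl carbon, double-bonded to O7. C3 also carries a difluoromethyl group and a cyclopropyl ring. Here is the whole step: `Br[C:8]#[N+:5][O-:4].FC(F)[C:3](C1CC1)=[O:7]>>FC(F)[C@@:3]1(C2CC2)[O:4][N:5]=[C:8](Br)[O:7]1`

As drawn, from left to right, this step is a 1,3-dipolar cycloaddition of a nitrile oxide to a carbonyl group.

Now I count what changes in the drawing. Two bonds form: C8-O7 and O4-C3. C8-O7 joins the carbon with the bromine to the carbonyl oxygen. O4-C3 joins the oxygen with the formal minus charge to the carbonyl carbon. O7-C3 drops to a single bond. C8-N5 is drawn triple in the one partner and double in the product. Every atom of both partners stays on board. The bromine stays on C8. The difluoromethyl group and the cyclopropyl ring stay on C3.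

I walk round the new ring to be sure of it: C3 to O4, O4 to N5, N5 to C8, C8 to O7, O7 back to C3. I count again without labels. The product holds a five-membered ring of two carbons, two oxygens and one nitrogen. That settles the connectivity.

The drawing ends there, and the rest needs the calculation. I fix my terms. Unless the sentence names something else, read every energy as electronic energy at B3LYP-D3(BJ)/def2-SVP in the gas phase and every barrier as measured from the complex of the two partners. Bond orders are Wiberg bond orders in the IAO basis and charges are IAO charges.

I watch C8-O7 and O4-C3 now. 4% of the way along the stretch of the path in which the bonds change, the electronic energy at B3LYP-D3(BJ)/def2-SVP in the gas phase lies 8.2 kcal/mol above the complex of the two partners; C8-O7 measures 2.36 Å (bond order 0.05), O4-C3 measures 2.41 Å (0.08).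

The path has a single stage. I want its summit next.

Where does the transition state lie? The transition state is reached at 38% of the stretch of the path in which the bonds change.

How high does it stand? The climb comes out as a 15.0 kcal/mol barrier above the complex of the two partners, in electronic energy at B3LYP-D3(BJ)/def2-SVP in the gas phase. Beside it stands a 15.8 kcal/mol barrier above the complex of the two partners, in electronic energy at ωB97M-V/def2-TZVP//B3LYP-D3(BJ)/def2-SVP in the gas phase.

How far have the bond changes come at that summit? Judged by how far the bond changes have come at the transition state, 29% on average (under 40% early, over 60% late), the transition state is early; the per cent of the stretch says where it lies on the way, which is another measure.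

Back to C8-O7 and O4-C3, this time on the far side of the summit. 96% of the way along the stretch of the path in which the bonds change, the electronic energy at B3LYP-D3(BJ)/def2-SVP in the gas phase lies 18.9 kcal/mol below the complex of the two partners; C8-O7 measures 1.40 Å (bond order 0.99), O4-C3 measures 1.57 Å (0.83).

The point at 96% of that stretch is not the path's end: its energy stands 8.8 kcal/mol above the minimum at the product end of the path. The calculation gives a reaction energy of -27.7 kcal/mol between the minima at the two ends of the path, in electronic energy at B3LYP-D3(BJ)/def2-SVP in the gas phase. This step's reaction energy is better taken from ωB97M-V/def2-TZVP, which on the same geometries gives -37.2 kcal/mol.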